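The step is drawn as `O=c1o[cH:7][cH:9][cH:5][cH:3]1.c1coc([C:4]#[CH:8])c1>>O=C1O[C@H:7]2[CH:9]=[CH:5][C@@H:3]1[C:4](c1ccco1)=[CH:8]2`. The lactone ring of the pyrone has six atoms, and the furan ring of the alkyne has five. C3 stands next to the carbonyl carbon, and C7 is bonded to the ring oxygen. C5 and C9, between these two, carry hydrogen alone. On the alkyne, C4 bears the furan ring and C8 is the terminal carbon with its hydrogen. The drawing pairs C3 with C4 and C7 with C8: C3-C4 and C7-C8 form, C3-C5 and C7-C9 drop to single bonds, C4-C8 drops from a triple to a double bond, and C5-C9 rises to a double bond. In the product the ester group stays in the molecule as a bridge between C3 and C7, and the furan ring remains on C4. The step drawn here, read from left to right, is a Diels-Alder reaction of a 2-pyrone with an alkyne.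

The forecaster reasoned that the pyrone would be a reluctant diene, with its electron density pulled toward the carbonyl. The furyl group was thought to be a mild activator of the triple bond. Neither partner would then be strongly activated, and the diene would have to give up its ring stabilization to become a bridged bicycle. A barrier above that of a simple open-chain diene should result. For the overall energy, the forecaster argued that trading a triple bond and two ring pi bonds for two new sigma bonds and one new double bond would pay strongly. It reasoned that the lost stabilization of the pyrone and the cost of the bridged lactone would take back a good share of that. The step should then be clearly favourable without being extreme.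

The barrier of one saddle point can be quoted in several ways, and each quotation has to state its reference. What follows is electronic energy at ωB97M-V/def2-TZVP on geometries from B3LYP-D3(BJ)/def2-SVP in the gas phase wherever nothing else is named, with each barrier counted from the separated molecules. On that convention the calculation gives a barrier of 25.4 kcal/mol in electronic energy above the separated molecules at ωB97M-V/def2-TZVP//B3LYP-D3(BJ)/def2-SVP in the gas phase. As for the height of the climb, the blind forecast of 27.0 kcal/mol for the barrier in electronic energy above the separated molecules at ωB97M-V/def2-TZVP//B3LYP-D3(BJ)/def2-SVP in the gas phase was 1.6 kcal/mol too high, which counts as a hit.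

This quotation is tied to its starting point. The complex of the two partners offers a second one, and from there the same saddle point carries a barrier of 31.4 kcal/mol in electronic energy above the complex of the two partners at ωB97M-V/def2-TZVP//B3LYP-D3(BJ)/def2-SVP in the gas phase. Counted from the complex of the two partners the barrier in electronic energy at B3LYP-D3(BJ)/def2-SVP in the gas phase is 7.6 kcal/mol higher than counted from the separated molecules. Keep basis-set superposition in mind: with a double-zeta basis, partners that sit close use each other's basis functions, so the complex and the saddle point both come out a few kcal/mol too low relative to the separated molecules.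

The level of theory is the other choice inside the quoted value. Keeping the structures of the saddle point and of the minima on both sides as B3LYP-D3(BJ)/def2-SVP gave them, the barrier in electronic energy above the separated molecules in the gas phase is 17.2 kcal/mol at B3LYP-D3(BJ)/def2-SVP, 17.4 kcal/mol at PBE0-D3(BJ)/def2-TZVP, 22.7 kcal/mol at ωB97X-D/def2-SVP, 25.5 kcal/mol at ωB97X-D/def2-TZVP and 25.4 kcal/mol at ωB97M-V/def2-TZVP. Read against the first entry of that series, going from B3LYP-D3(BJ)/def2-SVP to PBE0-D3(BJ)/def2-TZVP//B3LYP-D3(BJ)/def2-SVP, in electronic energy in the gas phase, moves the barrier, counted from the separated molecules, by 0.2 kcal/mol, which counts as about the same. The next entry brings a shift of its own: going from B3LYP-D3(BJ)/def2-SVP to ωB97X-D/def2-SVP//B3LYP-D3(BJ)/def2-SVP, in electronic energy in the gas phase, raises the barrier, counted from the separated molecules, by 5.5 kcal/mol. In the same comparison, going from B3LYP-D3(BJ)/def2-SVP to ωB97X-D/def2-TZVP//B3LYP-D3(BJ)/def2-SVP, in electronic energy in the gas phase, raises the barrier, counted from the separated molecules, by 8.3 kcal/mol.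

Where the step leads is the last question. The path closes with a reaction energy in electronic energy between the minima at the two ends of the path at ωB97M-V/def2-TZVP//B3LYP-D3(BJ)/def2-SVP in the gas phase that comes to -34.7 kcal/mol. The geometry's own level reports a reaction energy in electronic energy between the minima at the two ends of the path at B3LYP-D3(BJ)/def2-SVP in the gas phase that comes to -31.2 kcal/mol. The step also has a reaction energy in electronic energy between the separate, relaxed molecules of the two sides at ωB97M-V/def2-TZVP//B3LYP-D3(BJ)/def2-SVP in the gas phase that comes to -41.8 kcal/mol. The blind forecast of -28.0 kcal/mol for the reaction energy in electronic energy between the separate, relaxed molecules of the two sides at ωB97M-V/def2-TZVP//B3LYP-D3(BJ)/def2-SVP in the gas phase was 13.8 kcal/mol too high.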